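The forecaster thought first of a cycloaddition in which a three-atom unit closes onto a carbon-carbon double bond. As drawn, partner A is `CCOC(=O)[C:5]#[N+:8][O-:3]`, which bears O3, C5 and N8, and partner B is `C/[CH:9]=[CH:2]/C=O`, which bears C2 and C9. In partner A the carbon C5 carries an ester group and is triply bonded to N8, which bears the formal positive charge, while O3 bears the negative one. In partner B the carbon C2 carries the aldehyde group and C9 carries a methyl group. The product `CCOC(=O)[C:5]1=[N:8][O:3][C@@H:9](C)[C@@H:2]1C=O` holds a ring of five atoms made of C5, N8, O3, C9 and C2. The forecaster reasoned that the ester group would pull down the frontier orbitals of the three-atom partner and make C5 its electrophilic carbon. It reasoned that the aldehyde group would leave the alkene short of electrons as well, so that no narrow frontier gap should help the reaction. The barrier was therefore expected to exceed that of a plain terminal alkene, and the methyl group was expected to add a further cost. The forecaster argued that the carbon-carbon contact should be the tighter of the two at the saddle point, and that the carbon-oxygen contact should be the longer one. The forecaster judged that additions of this kind would have their saddle point about midway along the path, and that the large release of energy on ring closure should keep it from lying close to the product.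

The geometry comes before any energy. The reacting atoms form a ring of five atoms at the transition state, and the path runs in one stage. The optimised saddle point has C5-C2 measuring 2.20 Å at the transition state, against C5-C2 measuring 1.51 Å at the product end of the path. On the carbon-carbon distance, the blind forecast of 2.22 Å for C5-C2 at the transition state came out 0.02 Å too long, which counts as a hit. The other new contact appears with O3-C9 measuring 2.31 Å, and the finished ring has O3-C9 measuring 1.47 Å at the product end of the path. The blind forecast of 2.36 Å for O3-C9 at the transition state came out 0.05 Å too long, which counts as a hit. The motion across the saddle point belongs to a single imaginary frequency of 389i cm-1.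

How costly is it to reach this geometry? A word on conventions: barriers are counted from the separated molecules; unless something else is named they are given in enthalpy, in the gas phase, at ωB97M-V/def2-TZVP//B3LYP-D3(BJ)/def2-SVP. Splitting the electronic barrier between the two partners, the 19.2 kcal/mol of electronic energy to distort partner A, the 4.4 kcal/mol of electronic energy to distort partner B and the electronic interaction energy of -18.5 kcal/mol between them add up to the barrier of 5.1 kcal/mol in electronic energy above the separated molecules at B3LYP-D3(BJ)/def2-SVP in the gas phase. The orbital energies of the separate partners bear on the interaction term: the gap from the HOMO of partner B to the LUMO of partner A at B3LYP-D3(BJ)/def2-SVP, 5.1 eV, is smaller than the gap from the HOMO of partner A to the LUMO of partner B at B3LYP-D3(BJ)/def2-SVP, 6.0 eV. The ring closure itself comes with a reaction energy of -47.5 kcal/mol in enthalpy between the separate, relaxed molecules of the two sides at ωB97M-V/def2-TZVP//B3LYP-D3(BJ)/def2-SVP in the gas phase. The climb to the saddle point is a 10.4 kcal/mol barrier in enthalpy above the separated molecules at ωB97M-V/def2-TZVP//B3LYP-D3(BJ)/def2-SVP in the gas phase. For this height, the blind forecast of 14.5 kcal/mol for the barrier in enthalpy above the separated molecules at ωB97M-V/def2-TZVP//B3LYP-D3(BJ)/def2-SVP in the gas phase came out 4.1 kcal/mol too high.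

The remaining question is how far the bonding has changed at the saddle point. For this purpose bond orders are Wiberg bond orders in the IAO basis and charges are IAO charges, at B3LYP-D3(BJ)/def2-SVP. Among the new bonds, C5-C2 has covered 29% of the way to its product bond order at the transition state, and O3-C9 has covered 25% of the way to its product bond order. The bonds already present in the two partners show a C5-N8 bond order of 2.06, a C2-C9 bond order of 1.54 and an N8-O3 bond order of 1.44. In the calculation, on average the two forming bonds stand at 27% of their change in bond order. As to the place of the saddle point on the path, the blind forecast that the transition state would be central does not hold: the transition state is early.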